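In the reaction `FC(F)(F)[C:1]([O:3][CH2:7][C:6](Cl)=[CH2:5])=[NH:2]>>FC(F)(F)[C:1](=[O:3])[NH:2][CH2:5][C:6](Cl)=[CH2:7]`, the carbon C1 carries a trifluoromethyl group, a double bond to the imine nitrogen N2, which bears one hydrogen, and a single bond to the oxygen O3. O3 is joined to the methylene carbon C7, and C7 to C6, the middle carbon of an allyl unit, which carries a chlorine atom and a double bond to the terminal methylene carbon C5. The reactant is an imidate whose oxygen bears this chlorinated allyl unit. In one step, the new bond N2-C5 forms and O3-C7 breaks, the six atoms N2, C1, O3, C7, C6 and C5 making up a chair-shaped ring at the saddle point. C1-O3 rises to a double bond and N2-C1 drops to a single bond; C7-C6 rises to a double bond and C6-C5 drops to a single bond. The product is an amide, whose nitrogen N2 now bears the chlorinated allyl unit through C5, with C7 as the new methylene end.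

A card (a summary in numbers, counted over reactions of one class) of this reaction's class rests on 33 reactions that we have computed ourselves; each is, as drawn, a [3,3]-sigmatropic rearrangement of an allylic imidate to an amide (the Overman type); they all start from an allyl trifluoroacetimidate with a group on the middle carbon, or an (E) or (Z) group on the far end carbon of the allyl part, or an allyl trichloroacetimidate with an (E) group on the far end carbon of the allyl part; of each the card counts the path that passes through a chair-shaped saddle point. Electronic energies throughout, at ωB97M-V/def2-TZVP//B3LYP-D3(BJ)/def2-SVP in the gas phase; barriers are measured from the minimum at the reactant end of the path. The barriers on the card centre on a median of 34.1 kcal/mol and, for eight of ten, stay between 27.9 kcal/mol and 38.6 kcal/mol. Tried on its own members, each left out in turn, the median of the others misses the calculated barrier by 3.8 kcal/mol on the mean; 33% of these estimates lie within two kcal/mol. Without this reaction in the count the card's median, its estimate, is 33.8 kcal/mol. The barrier that the calculation finds for this reaction is 38.7 kcal/mol. Among the card's barriers this one lies at the upper edge of the span that holds eight of ten, within 0.1 kcal/mol of that end. The estimate came out 4.9 kcal/mol too low, a miss larger than the card's mean error of 3.8 kcal/mol. At the saddle point, N2-C5: between 2.18 Å and 2.26 Å in eight of ten of the card's reactions, 2.22 Å by the card's estimate, 2.15 Å in the calculation; O3-C7: between 1.96 Å and 2.05 Å in eight of ten of the card's reactions, 2.01 Å by the card's estimate, 1.94 Å in the calculation.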